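`CC(C)/[CH:8]=[S+:2]/[O-:9].CCC[C:4]#[C:6]C`

You have to make the bonds C8-C4 and O9-C6, and the drawing breaks none: `CC(C)/[CH:8]=[S+:2]/[O-:9].CCC[C:4]#[C:6]C>>CCC[C:4]1=[C:6](C)[O:9][S:2][C@@H:8]1C(C)C`. As drawn, from left to right, this step is a 1,3-dipolar cycloaddition of a sulfine (a thiocarbonyl oxide) to an alkyne. This sulfine has two forms, and this step starts from the one with the larger group on carbon across from the oxygen; its barrier and reaction energy count from that form alone. What does the sulfine bring? A chain of three atoms, C8, S2 and O9. C8 is doubly bonded to S2 and bears one hydrogen and an isopropyl group. S2 carries the formal plus charge, and O9, bonded to S2, the formal minus charge. And the alkyne? A triple bond joins C4 and C6; C4 bears a propyl group, C6 a methyl group. Which end meets which? C8 joins C4, the carbon with the propyl group, and O9 joins C6, the carbon with the methyl group. C8-S2 drops to a single bond, and C4-C6 drops to a double bond. What is new in the product is a five-membered ring of C8, C4, C6, O9 and S2, free of formal charges, with a stereocentre at C8. Geometries from B3LYP-D3(BJ)/def2-SVP; on them electronic energies in the gas phase, barriers from the complex of the two partners. At B3LYP-D3(BJ)/def2-SVP this step's barrier is 20.1 kcal/mol, at B3LYP-D3(BJ)/def2-TZVP 24.9 kcal/mol: a move by +4.8 kcal/mol. For that change the class's median is +4.8 kcal/mol over 50 steps computed alike; eight of ten lie between +3.8 kcal/mol and +5.7 kcal/mol; this step lies inside that span. For a next step of this class computed alike: add the class's median to the barrier at B3LYP-D3(BJ)/def2-SVP and allow for 1.0 kcal/mol: in eight of ten or more of these steps the sum lay that near the barrier at B3LYP-D3(BJ)/def2-TZVP. Left as it stands, this step's 20.1 kcal/mol at B3LYP-D3(BJ)/def2-SVP lies 4.8 kcal/mol from its barrier at B3LYP-D3(BJ)/def2-TZVP; the class's median added gives a sum of 24.9 kcal/mol, 0.0 kcal/mol away: within the allowance. The 50 steps counted include this step.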